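`CN(C)C(=O)[CH:4]=[N+:5]=[N-:1].COC(=O)C[C:3]#[CH:9]`

Two bonds have to be made, C4-C9 and N1-C3, and no claim about them deserves trust until the labels have been checked against the drawing: `CN(C)C(=O)[CH:4]=[N+:5]=[N-:1].COC(=O)C[C:3]#[CH:9]>>COC(=O)C[C:3]1=[CH:9][C@@H:4](C(=O)N(C)C)[N:5]=[N:1]1`. The step drawn here, read from left to right, is a 1,3-dipolar cycloaddition of a diazo compound to an alkyne.

Check, then. C4 is the diazo carbon and carries one hydrogen and the dimethylamide group. N5 is the middle nitrogen and N1 the terminal one; the drawing puts a formal positive charge on N5 and a formal negative charge on N1, and the drawn product has neither. C9 is the end carbon of the alkyne and keeps its hydrogen. C3 carries the methylene group that leads to the ester group.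

On the right, C4-N5 drops to a single bond, while C9-C3, triple on the left, stands double. N5-N1 is drawn double on both sides. The product as drawn holds a ring of five atoms. C4, with a hydrogen, the dimethylamide group, N5 and C9 around it, is a stereocentre.

Distances and energies have to come from the calculation, and its terms come before its numbers. What follows is electronic energy at B3LYP-D3(BJ)/def2-SVP in the gas phase, with each barrier counted from the complex of the two partners, wherever nothing else is named. Bond orders are Wiberg bond orders in the IAO basis.

How far apart do C4 and C9 stand, and N1 and C3, near the opening of the stretch in which the bonds change, and where does the energy stand there? 4% into the stretch of the path in which the bonds change, the electronic energy at B3LYP-D3(BJ)/def2-SVP in the gas phase stands at 12.8 kcal/mol above the complex of the two partners; C4-C9 is 2.53 Å long (bond order 0.07), N1-C3 is 2.56 Å long (0.06).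

Where does the transition state lie on the way? The transition state is reached at 32% of the stretch of the path in which the bonds change. How high is it? The calculation finds a barrier of 21.1 kcal/mol at B3LYP-D3(BJ)/def2-SVP in the gas phase, in electronic energy, above the complex of the two partners. Beside it stands a barrier of 23.3 kcal/mol at ωB97M-V/def2-TZVP//B3LYP-D3(BJ)/def2-SVP in the gas phase, in electronic energy, above the complex of the two partners.

At the transition state the reacting atoms form a ring of five atoms, and the carbonyl group on C4 is s-trans, with its oxygen on the side of its bond to C4 away from the double bond C4-N5. How far have the bonds come at that point? Judged by how far the bond changes have come at the transition state, 28% on average (under 40% early, over 60% late), the transition state is early; the per cent of the stretch says where it lies on the way, which is another measure. Along the path the bonds change in one stage.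

Now back to C4-C9 and N1-C3: what do they show beyond the transition state? 48% into the stretch of the path in which the bonds change, the electronic energy at B3LYP-D3(BJ)/def2-SVP in the gas phase stands at 15.5 kcal/mol above the complex of the two partners; C4-C9 is 1.99 Å long (bond order 0.59), N1-C3 is 2.12 Å long (0.48). Finished there? At 48% of that stretch the path is not yet at its end: the energy there lies 58.4 kcal/mol above the minimum at the product end of the path. The calculation gives a reaction energy of -42.9 kcal/mol at B3LYP-D3(BJ)/def2-SVP in the gas phase, in electronic energy, between the minima at the two ends of the path.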